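Which bonds have to be made and broken in `c1ccc([C:9]([C:5]2=[C:4]([CH3:8])CCC2)=[O:7])cc1>>c1ccc(/[C:9](=[C:5]2\CCC[C:4]2=[CH2:8])[OH:7])cc1`, and what stands at the reacting atoms? The H8-O7 bond has to be made and the H8-C8 bond has to be broken: H8 passes from C8 to O7. The step drawn here, read from left to right, is a [1,5] sigmatropic shift of hydrogen from a methyl group, cis to the carbonyl group, to the oxygen of an enone or enal, giving a dienol. In the reactant, C9 is the carbonyl carbon: it is double-bonded to O7 and carries a phenyl group and C5. C5 is double-bonded to C4, and these two carbons belong to a five-membered carbocycle closed by three methylene groups. C4 carries C8, the methyl carbon with H8 among its three hydrogens. Along the chain of atoms from C8 to O7, the C8-C4 bond rises to a double bond, the C4-C5 bond drops to a single bond, the C5-C9 bond rises to a double bond, and the C9-O7 bond drops to a single bond. In the product, C8 is a terminal methylene carbon on the ring, and O7 and H8 make up a hydroxyl group on C9, which also bears the phenyl group. Barriers are told in electronic energy, at B3LYP-D3(BJ)/def2-SVP; the structures are the gas-phase ones throughout, and a solvent model is laid on them in single-point calculations; barriers are heights above the reactant at its lowest located minimum. For this step the calculation gives a barrier of 28.2 kcal/mol in the gas phase and of 29.7 kcal/mol in a conductor-like polarizable continuum model of acetonitrile; the shift with the change of medium is +1.5 kcal/mol. Looking at all 169 counted steps of this class, a median shift of +1.1 kcal/mol is found, and a span of +0.7 kcal/mol to +1.5 kcal/mol for eight of ten; this step belongs to those counted and lies at the upper edge of that span. Turning to a further step of this class, add 1.1 kcal/mol to its barrier in the gas phase to estimate the one in the conductor-like model of acetonitrile; that estimate has a margin of 0.4 kcal/mol, the span's greatest distance from the median; that margin is on the change of medium alone. Carried out on this step, the rule gives 28.2 kcal/mol plus 1.1 kcal/mol, that is 29.3 kcal/mol, beside 29.7 kcal/mol computed in the conductor-like model of acetonitrile; the gap, 0.4 kcal/mol, lies inside the margin; the barrier in the gas phase, left as it is, lies 1.5 kcal/mol from the value computed in the conductor-like model of acetonitrile.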